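`COC[C:4]#[N+:2][CH-:6][C:8]1=[C:10]([CH3:1])CCC1>>COC/[CH:4]=[N:2]/[CH:6]=[C:8]1/CCC[C:10]1=[CH2:1]`

`CCC[C:4]#[N+:2][CH-:6][C:8]1=[C:10]([CH3:1])CCC1>>CCC/[CH:4]=[N:2]/[CH:6]=[C:8]1/CCC[C:10]1=[CH2:1]`

The pair shown is made of two reactions of a single class: each time, from left to right as drawn, a [1,6] shift of hydrogen from a methyl group, cis to the dipole on the far carbon of the vinyl group, to the nitrile carbon of a C-vinyl nitrile ylide, giving a 2-azatriene.

Both reactions share one framework: on the left-hand side stands a five-membered carbocycle with a ring double bond between C8 and C10, a methyl group, C1, on C10, and on C8 the chain C6, N2, C4, in which C6 bears a formal negative charge, N2 a formal positive charge, and N2 is triply bonded to C4. On the right-hand side of each reaction stands a neutral molecule: C4 carries the former H1 and is doubly bonded to N2, C6 is doubly bonded to C8, and C10 bears an exocyclic methylene group, C1. The right-hand side has one new bond, H1-C4, and H1-C1 is lost. C1-C10 rises to a double bond, C8-C6 rises to a double bond, and C10-C8 drops to a single bond. The triple bond to nitrogen is a double bond on the right-hand side. The methoxymethyl member and the propyl member differ in one group. On each side that group sits directly on C4, an atom whose bonds change. Its attached atom is a methylene carbon in both members; the next atom along is an oxygen in the methoxymethyl member and a methylene carbon in the propyl member.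

Two reaction energies within 1.0 kcal/mol of each other are too close to call; otherwise the more negative one is named as the lower; the four reaction energies are electronic energies, computed at B3LYP-D3(BJ)/def2-SVP; the four numbers rest on the structures optimised in the gas phase; a reaction energy is, for both members, the difference between the reactant and the product, each at its lowest located minimum, left-hand side subtracted from right-hand side.

The methoxymethyl member's reaction energy in the gas phase amounts to -18.3 kcal/mol, the propyl member's to -20.0 kcal/mol; the two differ by 1.7 kcal/mol, with the propyl member the lower.

The reaction energies in a conductor-like polarizable continuum model of toluene are -18.2 kcal/mol (the methoxymethyl member) and -19.9 kcal/mol (the propyl member); the difference comes to 1.7 kcal/mol, and the lower value belongs to the propyl member.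

Subtracting the methoxymethyl member's reaction energy from the propyl member's gives the energy of a formal exchange: the propyl member's reaction forwards, the methoxymethyl member's backwards.

The shifts from the gas phase to the conductor-like model of toluene are +0.1 kcal/mol (the methoxymethyl member) and +0.1 kcal/mol (the propyl member); the difference is -1.7 kcal/mol both times: unchanged to the tenth.

The count for this class covers 123 pairs built from 113 reactions: one reaction energy shifts by 0.2 kcal/mol and a pair's difference by 0.2 kcal/mol (median sizes); in eight pairs out of ten the difference changes by 0.3 kcal/mol at most; a lower member is named in the gas phase in 88 pairs; in the conductor-like model of toluene that member stays lower in 82, gives way in none, and the call is too close in 6; this pair was itself counted for the class.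

If a pair is a new one of this class, take the difference in the conductor-like model of toluene to be its value in the gas phase: within 0.3 kcal/mol of that value eight times out of ten; the lower member stays the lower in 82 of 88 pairs that can be ranked; in this class one reaction energy alone shifts no more than a difference changes: 0.2 kcal/mol against 0.2 kcal/mol in the median; the 0.3 kcal/mol reflects how the differences scatter, not how accurate the continuum model is.

In this pair the difference is the same to the tenth at both settings, within the rule's 0.3 kcal/mol; in the gas phase as in the conductor-like model of toluene, the lower reaction energy belongs to the propyl member.

How often such an estimate holds was counted on some computed cases of the class; for further cases it may hold less often.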